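`[CH:1]#[N+:9][NH-:4].CC[C:6](C(=O)OC)=[CH2:5]`

Five atoms make up the ring in which the bonds change: C1, N9 and N4 from one molecule, C5 and C6 from the other. I write both molecules down. One is `[CH:1]#[N+:9][NH-:4]`. C1 carries one hydrogen and a triple bond to N9. N9 bears the positive charge. N4 carries one hydrogen and the negative charge. The other molecule is `CC[C:6](C(=O)OC)=[CH2:5]`. C6 holds an ethyl group and the methyl ester group. C5 is the methylene end of the double bond.

Now the far side of the arrow: `CC[C@@:6]1(C(=O)OC)[NH:4][N:9]=[CH:1][CH2:5]1`. I walk round its ring: C1, C5, C6, N4, N9, and back to C1. That is a ring of five atoms. C6 keeps its ethyl group and its ester group, and it has gained a nitrogen neighbour.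

I read off the changes one at a time. C1-C5 forms. N4-C6 forms. C1-N9 drops to a double bond. C5-C6 drops to a single bond. So two bonds form, and each of them closes one side of the ring.

The step drawn here, read from left to right, is a 1,3-dipolar cycloaddition of a nitrile imine to an alkene.

I put down what is open. How high is the barrier? Where on the path does the transition state lie? Do C1-C5 and N4-C6 change together or one after the other? I will take these in turn, walking from the reactant end.

I fix my terms now. Barriers are counted from the complex of the two partners; unless something else is named they are given in electronic energy, in the gas phase, at B3LYP-D3(BJ)/def2-SVP. Likewise, by bond order is meant the Wiberg bond order in the IAO basis, by charge the IAO charge.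

I begin with the two gaps in the ring, the one between C1 and C5 and the one between N4 and C6. In the calculation, 3% into the stretch of the path in which the bonds change, the electronic energy at B3LYP-D3(BJ)/def2-SVP in the gas phase stands at 5.3 kcal/mol above the complex of the two partners; C1-C5 is 2.69 Å long (bond order 0.07), N4-C6 is 2.78 Å long (0.04).

Next I go to the top of the climb. How high is it? The calculation arrives at a barrier of 8.8 kcal/mol in electronic energy above the complex of the two partners at B3LYP-D3(BJ)/def2-SVP in the gas phase. Right beside it stands a barrier of 9.9 kcal/mol in electronic energy above the complex of the two partners at ωB97M-V/def2-TZVP//B3LYP-D3(BJ)/def2-SVP in the gas phase.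

Where is that top? On the computed path, the transition state lies at 30% of the stretch of the path in which the bonds change. Judged by how far the bond changes have come, the transition state is early.

Now the two new bonds, each taken on its own. How many stages does the change take? Along the path the bonds change in one stage. And their order within it? Along the path N4-C6 lags behind C1-C5. Each bond has its own mark on the path: C1-C5 reaches half of its change at 42% of the stretch of the path in which the bonds change, and N4-C6 reaches half of its change at 61% of that stretch.

One more look at the same two gaps, now at the far edge of the stretch. On the computed path, 100% into the stretch of the path in which the bonds change, the electronic energy at B3LYP-D3(BJ)/def2-SVP in the gas phase stands at 43.2 kcal/mol below the complex of the two partners; C1-C5 is 1.52 Å long (bond order 1.00), N4-C6 is 1.62 Å long (0.87). At 100% of that stretch the path is not yet at its end: the energy there lies 10.3 kcal/mol above the minimum at the product end of the path. The calculation gives a reaction energy in electronic energy between the minima at the two ends of the path at B3LYP-D3(BJ)/def2-SVP in the gas phase that comes to -53.5 kcal/mol.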